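Question: how high is the barrier for the addition `COc1ccccc1[N:1]=[N+:8]=[N-:7].C1[CH:2]=[CH:6]1>>COc1ccccc1[N:1]1[N:8]=[N:7][C@H:6]2C[C@@H:2]12`, and which numbers can carry that name?

Read the structures first. In `COc1ccccc1[N:1]=[N+:8]=[N-:7]` the nitrogen N1 is bonded to a benzene ring that bears a methoxy group on the neighbouring ring carbon, and N8 links N1 to the terminal N7. In `C1[CH:2]=[CH:6]1` the carbons C2 and C6 share a double bond inside a three-membered ring. The bonds N1-C2 and N7-C6 form, and the reacting atoms close a ring of five atoms at the transition state. The product `COc1ccccc1N1N=N[C@H]2C[C@H]21` keeps the three-membered ring.

The forecaster reasoned that bending C2 and C6 toward tetrahedral shape would be a relief for the small ring, so that the usual cost of distorting the alkene should largely vanish. It reasoned that the azide would still have to bend. The methoxyphenyl group was thought to be neutral or slightly helpful. For the reaction energy the forecaster argued that trading two pi bonds for two sigma bonds should release energy, and that the change of the small ring should add to this. It expected the lost conjugation with the benzene ring and the new fused bicycle to take a part back.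

On conventions: what follows is electronic energy at ωB97M-V/def2-TZVP on geometries from B3LYP-D3(BJ)/def2-SVP in the gas phase wherever nothing else is named, with each barrier counted from the separated molecules. The calculation gives a barrier of 13.4 kcal/mol in electronic energy above the separated molecules at ωB97M-V/def2-TZVP//B3LYP-D3(BJ)/def2-SVP in the gas phase. The blind forecast of 9.0 kcal/mol for the barrier in electronic energy above the separated molecules at ωB97M-V/def2-TZVP//B3LYP-D3(BJ)/def2-SVP in the gas phase lies 4.4 kcal/mol under the calculated value. As for the energy of the whole step, the blind forecast of -52.0 kcal/mol for the reaction energy in electronic energy between the separate, relaxed molecules of the two sides at ωB97M-V/def2-TZVP//B3LYP-D3(BJ)/def2-SVP in the gas phase lies 4.3 kcal/mol over the calculated value.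

Now the kind of energy. Zero-point energy leads to a barrier of 14.4 kcal/mol in electronic energy with zero-point energy above the separated molecules at ωB97M-V/def2-TZVP//B3LYP-D3(BJ)/def2-SVP in the gas phase. The thermal terms yield a barrier of 13.8 kcal/mol in enthalpy above the separated molecules at ωB97M-V/def2-TZVP//B3LYP-D3(BJ)/def2-SVP in the gas phase. Next comes a barrier of 26.0 kcal/mol in free energy (harmonic, 1 atm) above the separated molecules at ωB97M-V/def2-TZVP//B3LYP-D3(BJ)/def2-SVP in the gas phase. With the other handling of the low modes the saddle point has a barrier of 26.6 kcal/mol in free energy (low modes after Grimme, 1 atm) above the separated molecules at ωB97M-V/def2-TZVP//B3LYP-D3(BJ)/def2-SVP in the gas phase. The standard state of a free energy for dissolved species is a concentration of one mole per litre in place of a pressure of one atmosphere. In that state one finds a barrier of 24.7 kcal/mol in free energy (low modes after Grimme, 1 M) above the separated molecules at ωB97M-V/def2-TZVP//B3LYP-D3(BJ)/def2-SVP in the gas phase.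

Then the level of theory: with the saddle point and the minima on both sides kept as optimised at B3LYP-D3(BJ)/def2-SVP, the barrier in electronic energy above the separated molecules in the gas phase comes to 8.8 kcal/mol at B3LYP-D3(BJ)/def2-SVP, 13.1 kcal/mol at B3LYP/6-31G(d), 12.1 kcal/mol at M06-2X/6-31G(d), 12.7 kcal/mol at ωB97X-D/def2-SVP and 13.4 kcal/mol at ωB97M-V/def2-TZVP. Finally the medium: going from the gas phase to the SMD (solvation model based on density) continuum model of acetonitrile at B3LYP-D3(BJ)/def2-SVP, in electronic energy, moves the barrier, counted from the separated molecules, by 0.4 kcal/mol, which counts as about the same, and going from the gas phase to the SMD (solvation model based on density) continuum model of toluene at B3LYP-D3(BJ)/def2-SVP, in electronic energy, moves the barrier, counted from the separated molecules, by 0.3 kcal/mol, which counts as about the same.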